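Start with what sits on the ring of `CC(=O)N(C)[C:1]1=[C:6](Cl)[C:7](=[O:5])[C:3](=[O:8])[O:2]1`. C1 carries the amide nitrogen, and that nitrogen bears a methyl group and an acetyl group; C1 is also bonded to the ring oxygen O2 and, by a double bond, to C6. C6 carries the chlorine atom. Next along the ring come two carbonyl carbons side by side: C7 with its oxygen O5, then C3 with its oxygen O8. C3 is bonded to O2, and that completes a ring of five atoms: C1, C6, C7, C3 and O2.

The whole step as drawn: `CC(=O)N(C)[C:1]1=[C:6](Cl)[C:7](=[O:5])[C:3](=[O:8])[O:2]1>>CC(=O)N(C)[C:1]([C:6](Cl)=[C:7]=[O:5])=[O:2].[C-:3]#[O+:8]`. The step drawn here, read from left to right, is a loss of carbon monoxide from a furan-2,3-dione to an alpha-oxoketene.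

Two bonds break, both at C3: O2-C3 and C3-C7. That takes C3 out of the ring with O8 still attached. The pair leaves as carbon monoxide, drawn with a triple bond between C3 and O8, a formal minus on C3 and a formal plus on O8, where the ring had a carbonyl double bond. Neither the acetyl group nor the methyl group on nitrogen has a bond that changes, and the same goes for the carbon-chlorine bond. The other product, `CC(=O)N(C)[C:1]([C:6](Cl)=[C:7]=[O:5])=[O:2]`, is open-chain. O2 keeps its bond to C1, and O2-C1 rises to a double bond. C6-C1 drops to a single bond. C7-C6 rises to a double bond. So C1 is now a carbonyl carbon bearing the same nitrogen; C6 bears the chlorine and is bonded to that carbonyl carbon and to C7; C7 is the ketene carbon, doubly bonded to C6 and to O5.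

On geometries from B3LYP-D3(BJ)/def2-SVP throughout: electronic energies in the gas phase, with barriers from the reactant at its lowest located minimum. -1.8 kcal/mol: by so much this step's barrier moves from B3LYP-D3(BJ)/def2-SVP, 28.3 kcal/mol, to ωB97M-V/def2-TZVP, 26.5 kcal/mol. Eight of ten of the 219 steps of its class computed alike show a move between -2.4 kcal/mol and +0.3 kcal/mol, with a median of -0.5 kcal/mol: this step lies inside that span. A small median move, -0.5 kcal/mol: on a next step of this class computed alike allow for 1.9 kcal/mol around the barrier at B3LYP-D3(BJ)/def2-SVP with the median added: so near the sum came to the barrier at ωB97M-V/def2-TZVP in eight of ten or more of these steps. Tried on this step: 27.8 kcal/mol expected, 26.5 kcal/mol found at ωB97M-V/def2-TZVP: off by 1.3 kcal/mol, inside the allowance.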